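Look at the step as drawn, `c1cncc(C2CC[C:9](=[O+:2][O-:3])[CH2:6]C2)c1>>c1cncc([C@H]2CC[C:9]([O:2][OH:3])=[CH:6]C2)c1`: H6-O3 has to form and H6-C6 has to break. As drawn, from left to right, this step is a 1,4-shift of a hydrogen from the syn alkyl group of a carbonyl oxide to its end oxygen. What else do the structures demand? C9-O2 drops to a single bond and C6-C9 rises to a double bond, and the formal charges on O2 and O3 are gone in the product. The reactant carries a six-membered carbon ring. C9 and C6 are neighbours in that ring, C6 holds H6, and O3 is bonded to the ring through O2. The pyridine ring stands on the ring carbon opposite C9.

Several things need checking. Where does H6 stand between C6 and O3 on its way across? The optimised structure has H6-O3 at 1.40 Å and H6-C6 at 1.33 Å at the transition state. How do those values compare with the ends of the path? For scale, the calculation has H6-C6 at 1.11 Å at the reactant end of the path and H6-O3 at 0.97 Å at the product end of the path. A length is one measure of a bond, and bond order is another. Bond orders are Wiberg bond orders in the IAO basis and charges are IAO charges, at B3LYP-D3(BJ)/def2-SVP. The computed values for the two bonds to H6 are a bond order of 0.35 for H6-O3 at the transition state and a bond order of 0.52 for H6-C6. Which of the two has come further? H6-O3 stands at 40% of its change in bond order, and H6-C6 stands at 44% of its change in bond order. H6-C6 and H6-O3 are about equally far along at the transition state. What about the bonds of the skeleton, C6-C9 and C9-O2? Here the structure shows a bond order of 1.31 for C6-C9 at the transition state and a bond order of 1.32 for C9-O2. Where does all this place the saddle point between the two ends? The transition state is central, and the path has a single stage.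

What charge does the travelling hydrogen carry? The calculation places 0.15 e on H6 at the reactant end of the path and 0.24 e on H6 at the transition state. The receiving oxygen shows -0.46 e on O3 at the reactant end of the path and -0.40 e on O3 at the transition state. The carbon that releases the hydrogen shows -0.28 e on C6 at the reactant end of the path and -0.34 e on C6 at the transition state.

One matter remains open: what does the step cost, and where does it end? The level is ωB97X-D/def2-TZVP//B3LYP-D3(BJ)/def2-SVP in the gas phase, the energies are given in electronic energy and a barrier is counted from the minimum at the reactant end of the path, unless something else is named. The computed profile has a barrier that comes to 16.7 kcal/mol above the minimum at the reactant end of the path, in electronic energy at ωB97X-D/def2-TZVP//B3LYP-D3(BJ)/def2-SVP in the gas phase. The step closes with a -18.7 kcal/mol reaction energy between the minima at the two ends of the path, in electronic energy at ωB97X-D/def2-TZVP//B3LYP-D3(BJ)/def2-SVP in the gas phase.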